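`C[N:6](C)[CH:5](C)[NH:1][C:9](=O)O`

Question: how high is the barrier of this step, and how far does that number differ from one level of theory to another?

The bonds change in a ring of four atoms at the saddle point, N1, C5, N6 and C9, in the reaction `C[N:6](C)[CH:5](C)[NH:1][C:9](=O)O>>[H]/[N:1]=[CH:5]\C.C[N:6](C)[C:9](=O)O`. In the reactant, C5 carries a methyl group, a hydrogen, the dimethylamino nitrogen N6 and the nitrogen N1. N1 also carries C9, which bears a carbonyl oxygen and a hydroxyl group. Read across the arrow, one bond forms and two break. N6-C9 forms. N1-C9 breaks, and C5-N6 breaks as well. C5-N1 rises to a double bond. The dimethylamino group thus ends up on C9, giving `CN(C)C(=O)O`, and N1 keeps its hydrogen in `[H]/N=C\C`.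

The saddle point and the minima on both sides were optimised at B3LYP-D3(BJ)/def2-SVP in the gas phase. M06-2X/def2-TZVP and ωB97M-V/def2-TZVP then enter as single points on those geometries. Which way does the barrier shift at each of these two levels, and by how much? How high is the barrier at each level? And what is the energy between the two ends of the path?

What follows is electronic energy at B3LYP-D3(BJ)/def2-SVP in the gas phase wherever nothing else is named, with each barrier counted from the minimum at the reactant end of the path. The shifts come before the barriers. For the first of the two single-point levels, going from B3LYP-D3(BJ)/def2-SVP to M06-2X/def2-TZVP//B3LYP-D3(BJ)/def2-SVP, in electronic energy in the gas phase, raises the barrier, counted from the minimum at the reactant end of the path, by 1.4 kcal/mol. For the second, going from B3LYP-D3(BJ)/def2-SVP to ωB97M-V/def2-TZVP//B3LYP-D3(BJ)/def2-SVP, in electronic energy in the gas phase, moves the barrier, counted from the minimum at the reactant end of the path, by 0.5 kcal/mol, which counts as about the same.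

Now the barriers themselves, opening with the level of the geometry and keeping the same order. With the saddle point and the minima on both sides kept as optimised at B3LYP-D3(BJ)/def2-SVP, the barrier in electronic energy above the minimum at the reactant end of the path in the gas phase comes to 59.8 kcal/mol at B3LYP-D3(BJ)/def2-SVP, 61.1 kcal/mol at M06-2X/def2-TZVP and 60.3 kcal/mol at ωB97M-V/def2-TZVP.

The last question concerns the energy between the reactant and the two products. For this step the calculation yields a reaction energy in electronic energy between the minima at the two ends of the path at B3LYP-D3(BJ)/def2-SVP in the gas phase that comes to 2.8 kcal/mol. Next comes a reaction energy in electronic energy between the minima at the two ends of the path at M06-2X/def2-TZVP//B3LYP-D3(BJ)/def2-SVP in the gas phase that comes to 6.1 kcal/mol. The third entry is a reaction energy in electronic energy between the minima at the two ends of the path at ωB97M-V/def2-TZVP//B3LYP-D3(BJ)/def2-SVP in the gas phase that comes to 5.6 kcal/mol.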